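`C[S:1]C.Fc1c(F)c(F)c([C:5](=[O:8])[O:7][OH:6])c(F)c1F`

The bonds to be made are S1-O6 and H6-O8, and the bonds to be broken are O6-H6 and O6-O7, in the reaction as drawn: `C[S:1]C.Fc1c(F)c(F)c([C:5](=[O:8])[O:7][OH:6])c(F)c1F>>C[S:1](C)=[O:6].Fc1c(F)c(F)c([C:5]([OH:8])=[O:7])c(F)c1F`. As drawn, from left to right, this step is an oxidation of a sulfide or thiophene at sulfur by a peracid. The sulfide `C[S:1]C` brings a single reacting atom, S1, which carries two methyl groups and nothing else. Its partner `[O:8]=[C:5]([O:7][OH:6])c1c(F)c(F)c(F)c(F)c1F` brings all the other named atoms, and they form one chain on a benzene ring. Five carbons of that six-membered ring each carry a fluorine atom, and the sixth carries C5. C5 is doubly bonded to O8 and singly bonded to O7. O7 is joined to O6 through the peroxide link, and O6 closes the chain with H6. The ring, its fluorine atoms and the two methyl groups on S1 stand outside the list of changing bonds. O6 is the atom that changes partners entirely: O6-O7 breaks, O6-H6 breaks, and S1-O6 forms. H6-O8 forms at O8, the carbonyl oxygen of the peracid. At the carbon between them, C5-O8 drops to a single bond and O7-C5 rises to a double bond. The new sulfur-oxygen bond gives dimethyl sulfoxide, `C[S:1](C)=[O:6]`, where S1 bears O6 beside its two methyl groups. The new oxygen-hydrogen bond gives pentafluorobenzoic acid, `[O:7]=[C:5]([OH:8])c1c(F)c(F)c(F)c(F)c1F`, where O7 is now the carbonyl oxygen and O8 the hydroxyl oxygen. Gas phase, electronic energies, barriers from the complex of the two partners; the geometries come from B3LYP-D3(BJ)/def2-SVP. Counted from the separated molecules this step's barrier at B3LYP-D3(BJ)/def2-SVP is 0.5 kcal/mol: the two first bind to a complex 10.3 kcal/mol below them, and it is from that complex that the climb to the saddle point starts; so the barriers here count from it. The depth of the complex is no sharp number here: in a double-zeta basis close partners borrow each other's basis functions, and that lowers both the complex and the transition state by a few kcal/mol against the separated molecules. This step's barrier reads 10.8 kcal/mol at B3LYP-D3(BJ)/def2-SVP and 7.3 kcal/mol at B3LYP-D3(BJ)/def2-TZVP, a move by -3.5 kcal/mol. Eight of ten of the 75 steps of its class computed alike show a move between -4.7 kcal/mol and -2.0 kcal/mol, with a median of -3.3 kcal/mol: this step lies inside that span. In eight of ten or more of these steps the class's median, added to the barrier at B3LYP-D3(BJ)/def2-SVP, gave the barrier at B3LYP-D3(BJ)/def2-TZVP to within 1.4 kcal/mol: on a next step of the class computed alike allow for that much. On this step itself 10.8 kcal/mol with the median added gives 7.5 kcal/mol, 0.2 kcal/mol from the 7.3 kcal/mol at B3LYP-D3(BJ)/def2-TZVP: within that allowance; taken as it is, the barrier at B3LYP-D3(BJ)/def2-SVP misses that at B3LYP-D3(BJ)/def2-TZVP by 3.5 kcal/mol; this step is itself among the 75 steps counted.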